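`[CH3:5][OH:1].CC(C)(C)C/[CH:7]=[N:4]/C>>[CH2:5]=[O:1].CC(C)(C)C[CH2:7][NH:4]C`

`[CH3:5][OH:1].C/[N:4]=[CH:7]/CCC#N>>[CH2:5]=[O:1].C[NH:4][CH2:7]CCC#N`

Read from left to right, both reactions drawn here are of one class: each is an uncatalysed transfer of two hydrogens from an alcohol to an imine.

In both reactions the alcohol is methanol, whose C5 carries H5 and whose O1 carries H1. Its partner in each is an imine with a double bond between C7 and N4; N4 bears a methyl group, and C7 bears one hydrogen and a methylene carbon. The bond changes are the same in the two reactions. H5-C5 breaks and O1-H1 breaks, while H5-C7 forms and H1-N4 forms. C5-O1 rises to a double bond, and C7-N4 drops to a single bond.

The one change between the reactions lies on the methylene carbon attached to C7. In the tert-butyl member that carbon carries a tert-butyl group; in the cyanomethyl member it carries a cyanomethyl group, a second methylene capped by a cyano group. The changed group is bonded to that methylene carbon, which is next to C7, and none of its atoms bears a label. One product of each reaction is formaldehyde, with C5 and O1 doubly bonded. The other is a secondary amine in which N4 carries its methyl group, the former H1 and C7, and C7 carries the former H5, with the changed group still in its place.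

One set of geometries, from B3LYP-D3(BJ)/def2-SVP, serves both kinds of energy, and the harmonic frequencies come from there too; a gap is called only where it is larger than 1.0 kcal/mol; either member's barrier starts from the separated molecules; the numbers compared are barriers at B3LYP-D3(BJ)/def2-SVP in the gas phase; 298.15 K and 1 atm, ideal gas, are the conditions of the free energies; the free energy, unlike the electronic energy, counts that two separate molecules give up free motion to reach one saddle point.

The barriers in electronic energy are 19.0 kcal/mol for the tert-butyl member and 20.8 kcal/mol for the cyanomethyl member, a gap of 1.8 kcal/mol with the tert-butyl member as the lower.

The tert-butyl member comes to a barrier of 30.1 kcal/mol in free energy, the cyanomethyl member to one of 31.1 kcal/mol, a gap of 1.0 kcal/mol: too close to call.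

From electronic energy to free energy the tert-butyl member's barrier moves by +11.1 kcal/mol and the cyanomethyl member's by +10.3 kcal/mol; taken as the cyanomethyl member's barrier less the tert-butyl member's, the gap is +1.8 kcal/mol in electronic energy and +1.0 kcal/mol in free energy, a move of 0.8 kcal/mol.

Among 192 counted pairs that 189 reactions of the class form, the same change of the kind of energy moves a barrier by 10.4 kcal/mol in the median and a pair's gap by 0.4 kcal/mol, sizes without sign; eight of ten gaps move by 1.0 kcal/mol or less; the order that is called in electronic energy, in 103 pairs, stands in free energy in 88, is turned round in none and is too close to call in 15; this pair is one of those counted.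

For a further pair of this class, the estimate of the gap in free energy is the gap in electronic energy, to within 1.0 kcal/mol in eight cases of ten; a barrier by itself moves by 10.4 kcal/mol in the median, at least twice as far as a gap (0.4 kcal/mol); what is counted is what the change of the kind of energy does to a pair's gap, not the error of the harmonic treatment.

Worked on this pair: a move of 0.8 kcal/mol, within the allowance of 1.0 kcal/mol; and the order that is called in electronic energy cannot be called in free energy.

How often such an estimate holds was counted on some computed cases of the class; for further cases it may hold less often.

On the same geometries the more reliable ωB97M-V/def2-TZVP gives electronic barriers of 29.8 kcal/mol for the tert-butyl member and 30.8 kcal/mol for the cyanomethyl member.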